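What could the forecaster see, and what not? It had the structures, the bonds that change, the level and the medium. It had no number of the calculation: no energy, no length, no bond order. The reaction as drawn is this: `CO[CH2:9][C@@H:6](C#N)[O:7][CH:3]=[O:4]>>CO/[CH:9]=[CH:6]/C#N.[O:7]=[CH:3][OH:4]`.

As drawn, from left to right, this step is an ester pyrolysis (syn elimination of an acid from a carboxylic or carbonic ester).

What do the drawn structures say? On the left, O7 links C6 to the formyl carbon C3, and C3 carries the carbonyl oxygen O4. C6 also bears the cyano group. Its neighbour C9 bears the methoxy group and the hydrogen H9. On the right stand the two products, `CO/[CH:9]=[CH:6]/C#N` and `[O:7]=[CH:3][OH:4]`. H9-O4 forms, while H9-C9 and C6-O7 break. C9-C6 rises to a double bond, O7-C3 rises to a double bond, and C3-O4 drops to a single bond.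

How high should the barrier be? The forecaster pictured a concerted path through a ring of six atoms: C9, H9, O4, C3, O7 and C6. It reasoned that O4 would take H9 from C9 as O7 let go of C6. The forecaster argued that C6 would take on some positive character and that the cyano group would resist this and push the barrier up. The forecaster reasoned that the methoxy group would tolerate partial negative character on C9. It expected the methoxy oxygen lone pair to conjugate through the new double bond into the cyano group and to stabilize the alkene. The forecaster judged that these effects would partly cancel and that the product conjugation would lower the barrier somewhat.

What should the transition state look like? The forecaster expected H9 to sit roughly midway between C9 and O4. It expected C6-O7 to be stretched but still present. The forecaster concluded that the transition state would sit in the middle of the path rather than at either end.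

So how high is the barrier? The level is ωB97M-V/def2-TZVP//B3LYP-D3(BJ)/def2-SVP in the gas phase, the energies are given in electronic energy and a barrier is counted from the minimum at the reactant end of the path, unless something else is named. For the climb, the calculation gives a 53.4 kcal/mol barrier at ωB97M-V/def2-TZVP//B3LYP-D3(BJ)/def2-SVP in the gas phase, in electronic energy, above the minimum at the reactant end of the path. The blind forecast of 44.0 kcal/mol for the barrier in electronic energy above the minimum at the reactant end of the path at ωB97M-V/def2-TZVP//B3LYP-D3(BJ)/def2-SVP in the gas phase was 9.4 kcal/mol too low. The same path also carries a 0.3 kcal/mol reaction energy at ωB97M-V/def2-TZVP//B3LYP-D3(BJ)/def2-SVP in the gas phase, in electronic energy, between the minima at the two ends of the path.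

What motion crosses the top? The optimised saddle point has a single imaginary frequency of 1331i cm-1. H9-O4 makes up 52% of the stretching of the three forming and breaking bonds in the imaginary mode, and H9-C9 makes up 47% of the stretching of the three forming and breaking bonds in the imaginary mode. C6-O7 makes up 1% of the stretching of the three forming and breaking bonds in the imaginary mode.

How long are the changing bonds? The bond that H9 leaves runs from an H9-C9 distance of 1.10 Å at the reactant end of the path to an H9-C9 distance of 1.29 Å at the transition state. Its new partner O4 appears in the computed structure with an H9-O4 distance of 1.34 Å. The forecast of 1.30 Å for H9-O4 was 0.04 Å too short, which counts as a hit. The carbon-oxygen bond starts from a C6-O7 distance of 1.43 Å at the reactant end of the path and reaches a C6-O7 distance of 2.02 Å at the transition state. The forecast of 2.05 Å for C6-O7 was 0.03 Å too long, which counts as a hit.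

Bond orders are Wiberg bond orders in the IAO basis and charges are IAO charges, at B3LYP-D3(BJ)/def2-SVP. What do the charges on H9 and O7 do? The calculation sets H9 with a charge of 0.14 e at the reactant end of the path beside H9 with a charge of 0.25 e at the transition state. For the oxygen, O7 with a charge of -0.32 e at the reactant end of the path stands beside O7 with a charge of -0.44 e at the transition state.

How far have the bonds come at the top? The three drawn to form or break show an H9-O4 bond order of 0.33, an H9-C9 bond order of 0.49 and a C6-O7 bond order of 0.35. The bond order of C6-O7 at the transition state, 0.35, is smaller than that of H9-C9, 0.49. The heavy-atom framework shows a C9-C6 bond order of 1.27 at the transition state, an O7-C3 bond order of 1.47 and a C3-O4 bond order of 1.45. H9-O4 has made 40% of its change in bond order, and H9-C9 has made 47% of its change in bond order. C6-O7 has made 62% of its change in bond order. On average the three forming and breaking bonds stand at 50% of their change in bond order. The three bonds share a synchronicity of 0.88 at the transition state. Along the path the bonds change in one stage. The blind forecast that the transition state would be central holds: the transition state is central.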